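Which bonds have to be made and which broken, by atom label, is read from the drawn step: `C[C:1](C)=[CH:3]CC#N.C1CC1[C:5](=[O:7])[O:9][OH:8]>>C[C:1]1(C)[C@H:3](CC#N)[O:8]1.C1CC1[C:5]([OH:7])=[O:9]`. As drawn, from left to right, this step is an epoxidation of an alkene by a peracid (the Prilezhaev reaction). C1-O8, C3-O8 and H8-O7 are new bonds on the product side; O8-H8 and O8-O9 are lost. The left side holds two molecules. One is a nitrile with a carbon-carbon double bond between C1 and C3: C1 bears two methyl groups, and C3 bears one hydrogen and a methylene that carries the cyano group. The other is the peracid: C5 bears a cyclopropyl ring, a double bond to O7 and a single bond to O9, and the chain runs on from O9 to O8 and ends in H8. On the right stand an epoxide and a carboxylic acid. The epoxide ring is made of C1, C3 and O8, with C3 drawn as a defined stereocentre. The other product is cyclopropanecarboxylic acid, with O7 as its hydroxyl oxygen and O9 as its carbonyl oxygen. C1-C3 drops to a single bond, C5-O7 drops to a single bond, and O9-C5 rises to a double bond. Each reaction energy is taken between the separate, relaxed molecules of the two sides; one set of geometries, optimised at B3LYP-D3(BJ)/def2-SVP, serves both levels; the energies are electronic, in the gas phase. At M06-2X/def2-TZVP this step's reaction energy is -56.3 kcal/mol; at ωB97M-V/def2-TZVP it is -53.6 kcal/mol: a shift of +2.7 kcal/mol. For this class (503 counted steps), shifts run from +2.5 kcal/mol to +3.8 kcal/mol in eight cases of ten, with a median of +3.1 kcal/mol; among those counted, this step lies inside that span. As to a further step of the class, the class's rule gives its reaction energy at ωB97M-V/def2-TZVP as the one at M06-2X/def2-TZVP plus 3.1 kcal/mol, give or take 0.7 kcal/mol (how far the span above reaches from its median); the margin tells how well the one level can stand in for the other in this class, not how accurate either is. Applied to this step, the rule turns -56.3 kcal/mol into -53.2 kcal/mol (plus 3.1 kcal/mol), where ωB97M-V/def2-TZVP gives -53.6 kcal/mol; the difference, 0.4 kcal/mol, is inside the margin.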